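`C[C:8]1=[CH:7][CH2:5][CH:3]=[C:2](c2cc(F)cc(F)c2)[CH2:10]1`

Two ring methylene groups, at C5 and C10, carry the reacting hydrogens H5 and H10 in `C[C:8]1=[CH:7][CH2:5][CH:3]=[C:2](c2cc(F)cc(F)c2)[CH2:10]1>>C[c:8]1[cH:7][cH:5][cH:3][c:2](-c2cc(F)cc(F)c2)[cH:10]1.[H][H]`. As drawn, from left to right, this step is a loss of dihydrogen from a cyclohexa-1,4-diene to an arene. C10 stands between C8, which bears the methyl group, and C2, which bears the difluorophenyl group. C5 stands between C7 and C3, and each of these two carbons carries one hydrogen. The reactant `C[C:8]1=[CH:7][CH2:5][CH:3]=[C:2](c2cc(F)cc(F)c2)[CH2:10]1` contains a six-membered carbocycle with two ring double bonds. Its double bonds are C7-C8 and C2-C3, and the methylene carbons C5 and C10 separate them on either side. A carbon-carbon single bond joins C2 to the benzene ring of the difluorophenyl group, whose two fluorine atoms both stand meta to that bond. The product side holds two molecules. One is the biaryl `C[c:8]1[cH:7][cH:5][cH:3][c:2](-c2cc(F)cc(F)c2)[cH:10]1`, in which the former carbocycle is a benzene ring and C5 and C10 bear one hydrogen each. The other is dihydrogen, `[H][H]`, and its H5-H10 bond is new on the product side. H5-C5 breaks, and C10-H10 breaks. C5-C7, C5-C3, C8-C10 and C10-C2 are drawn single in the reactant and gain double-bond character in the new arene ring. C7-C8 and C2-C3, drawn double in the reactant, are bonds of that same arene ring in the product. Electronic energies in the gas phase are used throughout; each reaction energy is taken between the separate, relaxed molecules of the two sides; both levels are run on one set of geometries, from B3LYP-D3(BJ)/def2-SVP. The reaction energy of this step is -0.1 kcal/mol at B3LYP-D3(BJ)/def2-SVP, 2.2 kcal/mol at ωB97M-V/def2-TZVP: a shift of +2.3 kcal/mol; so the reaction energy changes sign with the level. For this class (117 counted steps), the median shift is +2.7 kcal/mol and eight of ten fall between +2.3 kcal/mol and +3.5 kcal/mol; this step is among those counted and lies at the lower end of that span. Given a further step of the class, the reaction energy at ωB97M-V/def2-TZVP is estimated as the one at B3LYP-D3(BJ)/def2-SVP plus 2.7 kcal/mol, with a margin of 0.8 kcal/mol, that span's farthest reach from its median; that margin is on the change of level alone. On this step: -0.1 kcal/mol plus 2.7 kcal/mol gives 2.6 kcal/mol; the calculation at ωB97M-V/def2-TZVP has 2.2 kcal/mol; the two values lie 0.4 kcal/mol apart, inside the margin.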